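`C[N+:1](C)([CH2-:6])[CH2:4][CH2:8]C1CC1`

The bonds to make and break are H8-C6, H8-C8 and C4-N1, in this reaction: `C[N+:1](C)([CH2-:6])[CH2:4][CH2:8]C1CC1>>C[N:1](C)[CH3:6].C1CC1[CH:8]=[CH2:4]`. The step drawn here, read from left to right, is an alpha',beta elimination of a free ammonium ylide over five centres, the ylide carbon taking the beta hydrogen, giving an alkene and a tertiary amine. In the reactant `C[N+:1](C)([CH2-:6])[CH2:4][CH2:8]C1CC1`, N1 carries the positive charge and four carbon substituents: two methyl groups, the ylide carbon C6 with the negative charge, and the methylene carbon C4. C4 is joined to C8, a carbon bearing H8, one further hydrogen and a cyclopropyl ring. H8-C6 forms, while H8-C8 and C4-N1 break. C8-C4 rises to a double bond. In `C[N:1](C)[CH3:6]`, C6 is now a methyl carbon and N1 is a neutral nitrogen bearing three methyl groups. In `[CH2:4]=[CH:8]C1CC1`, C8 bears the cyclopropyl ring and one hydrogen, and C4 is a terminal methylene carbon. One level throughout, B3LYP-D3(BJ)/def2-SVP, gas phase, geometries and harmonic frequencies included; in this class one molecule passes through the saddle point; each barrier is taken from the reactant at its lowest located minimum. Zero-point energy is what a molecule's vibrations keep at absolute zero; a barrier takes in its change from starting point to saddle point. -2.0 kcal/mol: that is the correction of this step, whose barrier is 7.4 kcal/mol in electronic energy and 5.4 kcal/mol with zero-point energy. The median of the corrections over 35 counted steps of this class is -3.2 kcal/mol; between -4.0 kcal/mol and -1.6 kcal/mol lie four of five; the step told here lies inside that range. To estimate a further step of this class, take 3.2 kcal/mol off its electronic barrier and expect to be within 1.6 kcal/mol, as for at least four in five counted steps. Applied here the rule yields 4.2 kcal/mol, the calculation 5.4 kcal/mol; that leaves 1.2 kcal/mol, which is inside the margin. On the same geometries the more reliable ωB97M-V/def2-TZVP gives this step an electronic barrier of 16.8 kcal/mol.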